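Bonds to make in `COC/[CH:9]=[S+:5]/[O-:3].FC(F)(F)[C:6]#[CH:2]>>COC[C@H:9]1[S:5][O:3][CH:2]=[C:6]1C(F)(F)F`: C9-C6 and O3-C2. Nothing breaks outright as drawn: C9-S5 drops to a single bond and C6-C2 drops to a double bond, while S5-O3 is drawn as a single bond on both sides. The step drawn here, read from left to right, is a 1,3-dipolar cycloaddition of a sulfine (a thiocarbonyl oxide) to an alkyne. Reading the product: C9 keeps its hydrogen and the methoxymethyl group, C6 carries the trifluoromethyl group, C2 carries its hydrogen, and the drawn ring has five atoms, C9, S5, O3, C2 and C6. The formal charges on S5 and O3 are gone on the right-hand side.

At the saddle point the reacting atoms form a ring of five atoms. That structure and the minima on both sides were optimised at B3LYP-D3(BJ)/def2-SVP in the gas phase. Every other level in these notes is a single point on those structures.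

Open questions: how high is the barrier at the geometry's own level, what does the dispersion term do to it, and how far from it do the other levels stand? Same order at each level: barrier, reaction energy, then the shift.

Convention for these notes: energies are given in electronic energy at B3LYP-D3(BJ)/def2-SVP in the gas phase, unless something else is named, and a barrier is counted from the separated molecules. The calculation gives a barrier in electronic energy above the separated molecules at B3LYP-D3(BJ)/def2-SVP in the gas phase that comes to 4.1 kcal/mol. Beside it stands a reaction energy of -74.9 kcal/mol in electronic energy between the separate, relaxed molecules of the two sides at B3LYP-D3(BJ)/def2-SVP in the gas phase.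

What does B3LYP/def2-SVP, the same setting minus the dispersion term, give? The saddle point comes out with a barrier in electronic energy above the separated molecules at B3LYP/def2-SVP//B3LYP-D3(BJ)/def2-SVP in the gas phase that comes to 11.8 kcal/mol. For the two ends, the computed value is a reaction energy of -68.4 kcal/mol in electronic energy between the separate, relaxed molecules of the two sides at B3LYP/def2-SVP//B3LYP-D3(BJ)/def2-SVP in the gas phase. Now the dispersion term itself: at B3LYP-D3(BJ)/def2-SVP, in electronic energy, the D3(BJ) dispersion term lowers the barrier, counted from the separated molecules, by 7.7 kcal/mol.

Another functional next, with two basis sets in turn. What does M06-2X/6-31G(d) make of the step? This one has a barrier in electronic energy above the separated molecules at M06-2X/6-31G(d)//B3LYP-D3(BJ)/def2-SVP in the gas phase that comes to 7.2 kcal/mol. Its two ends are separated by a reaction energy of -78.2 kcal/mol in electronic energy between the separate, relaxed molecules of the two sides at M06-2X/6-31G(d)//B3LYP-D3(BJ)/def2-SVP in the gas phase. Set against B3LYP-D3(BJ)/def2-SVP, M06-2X/6-31G(d)//B3LYP-D3(BJ)/def2-SVP raises the barrier, counted from the separated molecules, by 3.1 kcal/mol, both in electronic energy in the gas phase.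

And M06-2X/6-311+G(d,p), where only the basis set differs? Here the step has a barrier in electronic energy above the separated molecules at M06-2X/6-311+G(d,p)//B3LYP-D3(BJ)/def2-SVP in the gas phase that comes to 9.4 kcal/mol. The two sides are linked by a reaction energy of -72.3 kcal/mol in electronic energy between the separate, relaxed molecules of the two sides at M06-2X/6-311+G(d,p)//B3LYP-D3(BJ)/def2-SVP in the gas phase. Set against B3LYP-D3(BJ)/def2-SVP, M06-2X/6-311+G(d,p)//B3LYP-D3(BJ)/def2-SVP raises the barrier, counted from the separated molecules, by 5.2 kcal/mol, both in electronic energy in the gas phase.

What does ωB97X-D/def2-TZVP, a third functional with its own basis set, give? The saddle point stands at a barrier in electronic energy above the separated molecules at ωB97X-D/def2-TZVP//B3LYP-D3(BJ)/def2-SVP in the gas phase that comes to 19.1 kcal/mol. For the two sides there is a reaction energy of -58.6 kcal/mol in electronic energy between the separate, relaxed molecules of the two sides at ωB97X-D/def2-TZVP//B3LYP-D3(BJ)/def2-SVP in the gas phase. Set against B3LYP-D3(BJ)/def2-SVP, ωB97X-D/def2-TZVP//B3LYP-D3(BJ)/def2-SVP raises the barrier, counted from the separated molecules, by 15.0 kcal/mol, both in electronic energy in the gas phase.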